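In `Fc1cc(F)cc([C:1]([CH2:3][O:8][CH:6]=[CH2:5])=[CH2:2])c1`, the one substituent on the reacting atoms other than hydrogen is an aryl group, and it stands on C1: a phenyl ring with fluorine atoms at both meta positions. C1 is the central carbon of a three-carbon unit. On one side it bears C2, a terminal methylene joined to it by a double bond; on the other it bears C3, a methylene joined to it by a single bond. C3 carries the ether oxygen O8. On the other side of O8 stands C6, a methine carbon doubly bonded to C5, a second terminal methylene. C2, C3, C5 and C6 carry hydrogen atoms alone besides their links within this chain. The two fluorine atoms are attached to the aryl ring, and neither is attached to C1, C2, C3, C5, C6 or O8. The molecule holds one ring, the six-membered aryl ring, and two alkene double bonds outside it.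

In this step, C5-C2 forms and O8-C3 breaks. In the same step, C6-O8 rises to a double bond, C3-C1 rises to a double bond, C5-C6 drops to a single bond and C1-C2 drops to a single bond. At the transition state the reacting atoms form a ring of six atoms, in the shape of a boat.

The product, `Fc1cc(F)cc([C:1](=[CH2:3])[CH2:2][CH2:5][CH:6]=[O:8])c1`, is an open-chain aldehyde. C6 is its carbonyl carbon, with O8 as the carbonyl oxygen and one hydrogen still attached. Two methylene groups, C5 and C2, link C6 to C1. The aryl ring remains on C1, with both fluorine atoms in their original positions, and C3 is now the terminal methylene on C1. No hydrogen atom has moved from one carbon to another.

This reaction's class has a card, which rests on 54 reactions of our own computing; each is, as drawn, a Claisen-type [3,3]-sigmatropic rearrangement of an allyl vinyl or allyl aryl ether, sulfide or amine, and has a path that joins its two ends; all of them are computed here along the path that passes through a boat-shaped saddle point, and start from a 5-substituted allyl vinyl ether. The level is ωB97M-V/def2-TZVP//B3LYP-D3(BJ)/def2-SVP in the gas phase, the energies are electronic, and a barrier counts from the minimum at the reactant end of the path. Eight of ten barriers of the card lie between 33.5 kcal/mol and 37.6 kcal/mol; the median is 35.9 kcal/mol. The card's test on itself: each member is left out in turn and given the median of the others; the mean absolute error is 1.3 kcal/mol, and 83% of the estimates lie within two kcal/mol. Made without this reaction, the estimate is 35.9 kcal/mol. Computed for this reaction itself, the barrier is 35.5 kcal/mol. Among the card's barriers this one lies inside the span that holds eight of ten. The estimate is 0.4 kcal/mol too high; this miss is smaller than the card's mean error, 1.3 kcal/mol. At the saddle point, C5-C2 measures 2.31 Å to 2.43 Å in eight of ten of the card's reactions, 2.38 Å by the card's estimate and 2.36 Å in the calculation; O8-C3 measures 1.87 Å to 1.97 Å in eight of ten of the card's reactions, 1.94 Å by the card's estimate and 1.91 Å in the calculation. Judged by how far the bond changes have come, the transition state is central.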